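A: Read the groups off the drawing: `C/[C:7](=[CH:4]/[C:2](C(F)(F)F)=[O:5])[O:9][C:3](=O)c1ccoc1>>C[C:7](/[CH:4]=[C:2](/C(F)(F)F)[O:5][C:3](=O)c1ccoc1)=[O:9]`. On the left, C7 carries a methyl group and O9, and a double bond joins it to C4, which bears one hydrogen.

B: And next to C4?

A: C2, which carries the trifluoromethyl group and a double bond to O5. That end of the chain is a ketone.

B: What sits on O9?

A: The acyl carbon C3. It has its own carbonyl oxygen and a furan ring, bonded through the ring carbon that stands one atom removed from the ring oxygen. The furan ring has five atoms and is the same on both sides of the arrow.

B: Which side of the chain double bond does O9 take?

A: As drawn, O9 and C2 stand on the same side of the C4-C7 double bond, and the methyl group stands on the other.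

B: And the right-hand structure?

A: C3 now sits on O5, and O9 is a ketone oxygen on C7, which still carries the methyl group. The trifluoromethyl group stays on C2, and the chain double bond now joins C2 and C4.

B: So one group has changed oxygens. Name the bonds that make that happen.

A: O5-C3 forms and O9-C3 breaks, so the acyl group passes from one oxygen to the other, and the double bonds of the chain shift with it. Each side of the arrow holds one ketone, one ester and one chain double bond, and the two structures are isomers.

B: How high is the saddle point between them?

A: No structure was relaxed in a solvent: each number there rests on single points at the gas-phase geometries and is set against the gas phase; energies are electronic, at B3LYP-D3(BJ)/def2-SVP, the barrier counted from the minimum at the reactant end of the path; 0.5 kcal/mol or less counts as about the same. The calculation finds a barrier of 16.8 kcal/mol in the gas phase for this acyl shift.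

B: Acetonitrile raises the barrier by 1.2 kcal/mol in the conductor-like model and raises it by 0.8 kcal/mol in SMD.

A: Toluene raises the barrier by 0.7 kcal/mol in the conductor-like model and raises it by 0.3 kcal/mol in SMD: the second counts as about the same as in the gas phase.

B: In the conductor-like model the barrier comes out about the same in acetonitrile and in toluene: 0.5 kcal/mol apart.

A: Charges are IAO charges.

B: The labelled atoms are the chain atoms C2, C4 and C7, the acyl carbon C3, and the oxygens O5 and O9, and at them O5-C3 forms, O9-C3 breaks, C2-C4 rises to a double bond, C7-O9 rises to a double bond, O5-C2 drops to a single bond, and C4-C7 drops to a single bond.

A: Signs aside, the labelled atoms bear 0.16 e more charge at the transition state than at the reactant end of the path. In every 100 steps computed alike whose labelled atoms bear over 0.10 e more charge, signs aside, at the transition state, acetonitrile in the conductor-like model lowers the barrier in 62, raises it in 17 and leaves it about the same in 21: this step belongs to the 17 with the higher barrier; in SMD acetonitrile raises this step's barrier.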